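How high is the barrier of the step `C/[CH:7]=[CH:10]/[CH2:1][O:9][c:11]1cc[c:2](C(=O)C(F)(F)F)[cH:3][cH:6]1>>C[C@@H:7]([CH:10]=[CH2:1])[C@@H:6]1[C:11](=[O:9])C=C[C:2](C(=O)C(F)(F)F)=[CH:3]1`, and what does its transition state look like?

The forecaster reasoned that the main cost would be destroying the sextet of electrons in the ring. Keep that thought in mind and read the drawing with me. O9 joins the ring carbon C11 to C1 of a side chain that runs on through C10 to C7, and C7 bears a methyl group. C6 is a ring neighbour of C11, and C3 stands next to C6. The trifluoroacetyl group sits on C2, across the six-membered ring from C11. On the way to the product, C6-C7 forms and O9-C1 breaks. C11-O9 rises to a double bond, which leaves a ketone in the ring. In the side chain, C1-C10 rises to a double bond and C10-C7 drops to a single bond. In the ring, C3-C2 rises to a double bond and C6-C3 drops to a single bond.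

As drawn, from left to right, this step is a Claisen-type [3,3]-sigmatropic rearrangement of an allyl vinyl or allyl aryl ether, sulfide or amine.

Back to the forecaster. It reasoned that the trifluoroacetyl group would withdraw electron density from the ring. It mistakenly thought that this pull should reduce the push of the oxygen lone pair into the ring, whereas an acceptor para to the oxygen increases that push. The forecaster expected this group to nudge the barrier up by a small amount. It judged that the methyl group on C7 would give the transition state a more dissociative character. The forecaster pictured a central transition state. It expected the forming carbon-carbon bond to be the longer of the two, since the ring would still keep part of its sextet and the new bond to a secondary carbon would form late.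

Now let us open the calculation, one question at a time. Is there a saddle point for this motion? The optimised structure has a single imaginary frequency of 302i cm-1. At that saddle point, the six atoms of the ring in which the bonds form and break lie roughly as in the chair form of cyclohexane.

Take the forming bond next. The optimised structure has C6-C7 measuring 2.26 Å at the transition state. The forecast of 2.25 Å for C6-C7 turned out 0.01 Å too short, which counts as a hit. For comparison, the path ends with C6-C7 measuring 1.59 Å at the product end of the path.

Now the carbon-oxygen bond, which enters the path with O9-C1 measuring 1.43 Å at the reactant end of the path. The saddle point carries O9-C1 measuring 2.27 Å at the transition state. The forecast of 2.05 Å for O9-C1 turned out 0.22 Å too short.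

To ask how far each bond has come, we need bond orders, and the charges are IAO charges and the bond orders are of Wiberg's kind, in the IAO basis, at B3LYP-D3(BJ)/def2-SVP. The saddle point shows C6-C7 with a bond order of 0.34 at the transition state beside O9-C1 with a bond order of 0.21. Around the ring, the structure has C6-C11 with a bond order of 1.14, C6-C3 with a bond order of 1.30 and C3-C2 with a bond order of 1.46. Set against the two ends of the path, C6-C7 stands at 37% of its change in bond order, and O9-C1 stands at 78% of its change in bond order. The two forming and breaking bonds have made 58% of their change in bond order on average, alongside a synchronicity of 0.65 at the transition state. On where the saddle point stands along the path, the blind forecast that the transition state would be central holds: the saddle point is central. Along the path C6-C7 lags behind O9-C1, and along the path the bonds change in one stage. The oxygen carries -0.32 e on O9 at the reactant end of the path and -0.45 e on O9 at the transition state.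

That leaves your first question, the height. For the energies, the setting, unless another is named: electronic energy, ωB97M-V/def2-TZVP//B3LYP-D3(BJ)/def2-SVP, the gas phase, with a barrier measured from the minimum at the reactant end of the path. The reaction itself comes with a 15.1 kcal/mol reaction energy between the minima at the two ends of the path, in electronic energy at ωB97M-V/def2-TZVP//B3LYP-D3(BJ)/def2-SVP in the gas phase. Level after level on the same structures (the saddle point and the minima on both sides, from B3LYP-D3(BJ)/def2-SVP), the barrier in electronic energy above the minimum at the reactant end of the path in the gas phase reads 33.3 kcal/mol at B3LYP-D3(BJ)/def2-SVP, 37.4 kcal/mol at B3LYP/6-31G(d), 38.1 kcal/mol at ωB97X-D/6-311+G(d,p), 40.0 kcal/mol at ωB97X-D/def2-TZVP and 39.8 kcal/mol at ωB97M-V/def2-TZVP. The blind forecast of 32.5 kcal/mol for the barrier in electronic energy above the minimum at the reactant end of the path at ωB97M-V/def2-TZVP//B3LYP-D3(BJ)/def2-SVP in the gas phase turned out 7.3 kcal/mol too low.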